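The drawing comes first: `c1cc(C)cc2n1c(=O)c(NC(=O)N1CCN(CC1)c1ccccn1)c[n:8]2.C([CH2:4][Br:2])=C>>C(Nc1c[n+:8]([CH2:4]C=C)c2cc(C)ccn2c1=O)(=O)N1CCN(CC1)c1ncccc1.[Br-:2]`. The substrate is built on two fused six-membered rings, and a urea side chain carrying a pyridyl-substituted piperazine hangs from one of them. N8 is a ring nitrogen with two ring neighbours: a carbon bearing hydrogen, and the fusion carbon, which is also bonded to the second ring nitrogen. N8 has no substituent of its own in the reactant. In the allyl bromide, C4 is a methylene carbon holding Br2 on one side and the vinyl group on the other.

The change drawn is a halide displacement at carbon by the ring nitrogen of a pyridine-type heteroarene.

N8-C4 forms and C4-Br2 breaks. In the product N8 carries a positive charge, and bromide stands apart as the anion. How long are these two bonds on each side of the step, and how long at the saddle point? For the two outer structures the calculation finds C4-Br2 at 1.96 Å at the path's start and an N8-C4 distance of 1.50 Å at the path's end. The computed saddle point shows lengths of 1.96 Å for N8-C4 and 2.61 Å for C4-Br2 in the transition structure.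

Next, how much bonding do those distances carry? For the numbers that answer this, bond orders (Wiberg) and charges come from GFN2-xTB. The same structure has an N8-C4 bond order of 0.35 at the saddle point and a C4-Br2 bond order of 0.43. Which partner supplies the electrons? Here, the substrate has given up charge at the saddle point, and the allyl bromide has taken up charge at the transition state. How straight is the line through C4? The computed structure has an angle N8-C4-Br2 of 159° at the transition state.

That leaves the height of the step. Barriers count from the complex of the two partners, in gas-phase free energy (Grimme's treatment of low modes, 298 K, 1 atm), where nothing else is named. The source of both energies and geometries is a neural network potential, OrbMol v2. For this displacement the computation yields a barrier that comes to 32.2 kcal/mol. The barrier comes from a single initial conformer. The potential was fitted to ωB97M-V in def2-TZVPD.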